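Start with the ring as drawn. The reactant `[H]/N=[C:8]1/C[C:3](N)=[N:2][O:6]1` is a five-membered ring in which O6 links C8 and N2. C8 carries an exocyclic imine group, whose nitrogen bears a hydrogen, and C8 is joined through a methylene carbon to C3. C3 carries an amino group and is drawn with a double bond to N2. N2 in turn is bonded to O6.

The product `[H]/N=[C:8]1/C[C:3]2(N)[N:2]1[O:6]2` keeps the imine on C8, the methylene and the amino group on C3, but the connections around the heteroatoms are different. C8 is now attached to N2, and O6 sits on C3, so O6, N2 and C3 make a three-membered ring joined to a four-membered ring through the bond C3-N2. Reading one drawing against the other, C8-N2 forms, C3-O6 forms, and C8-O6 breaks. C3-N2 drops to a single bond. The whole reaction is `[H]/N=[C:8]1/C[C:3](N)=[N:2][O:6]1>>[H]/N=[C:8]1/C[C:3]2(N)[N:2]1[O:6]2`, and the four reacting atoms C8, N2, C3 and O6 form a ring of four atoms at the transition state.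

That leaves several things open. How much energy does this swap of partners cost? Where on the path does the top lie? And where do the three bonds stand at different points along the way?

Two conventions are needed to follow the path. For energies, unless something else is named, an energy here is an electronic energy at B3LYP-D3(BJ)/def2-SVP in the gas phase, and a barrier is counted from the minimum at the reactant end of the path. For the bonds, by bond order is meant the Wiberg bond order in the IAO basis, by charge the IAO charge.

Begin at the reactant end of the bond-changing stretch and look at how C8 is held, and at the distances from C8 to N2 and from C3 to O6. In the calculation, 3% into the stretch of the path in which the bonds change, the electronic energy at B3LYP-D3(BJ)/def2-SVP in the gas phase stands at 60.5 kcal/mol above the minimum at the reactant end of the path; C8-N2 is 2.11 Å long (bond order 0.07), C3-O6 is 1.98 Å long (0.10), C8-O6 is 1.39 Å long (0.95).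

Next comes the top of the path. On its location, the transition state lies at 49% of the stretch of the path in which the bonds change. The computed path has a 93.2 kcal/mol barrier in electronic energy above the minimum at the reactant end of the path at B3LYP-D3(BJ)/def2-SVP in the gas phase. A single-point energy on the same geometries yields a 90.0 kcal/mol barrier in electronic energy above the minimum at the reactant end of the path at ωB97M-V/def2-TZVP//B3LYP-D3(BJ)/def2-SVP in the gas phase.

How is the change spread over the three bonds? For the bond that joins C8 to nitrogen, C8-N2 is half changed at 47% of the stretch of the path in which the bonds change. For the bond that C8 gives up, C8-O6 is half changed at 49% of that stretch, and for the bond that closes the three-membered ring, C3-O6 is half changed at 54% of that stretch. As for the outline of the profile, the path has a single stage.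

Beyond the top, the thing to look at is what still holds C8 to O6, and what the two new contacts have become. On the product side, 73% into the stretch of the path in which the bonds change, the electronic energy at B3LYP-D3(BJ)/def2-SVP in the gas phase stands at 77.5 kcal/mol above the minimum at the reactant end of the path; C8-N2 is 1.58 Å long (bond order 0.82), C3-O6 is 1.66 Å long (0.62), C8-O6 is 1.86 Å long (0.19).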